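I start at the reactant end, with every bond still as drawn. One partner is `CCC(=O)[N-:9][N+:2](C)=[CH2:6]`. The other is `[CH:4]#[CH:1]`, two carbons joined by a triple bond.

I read the first molecule atom by atom. C6 is a methylene end. It is double-bonded to N2. N2 carries a methyl group and a formal positive charge. N2 is bonded to N9. N9 carries the formal negative charge and is bonded to the carbonyl carbon of the propanoyl group. So the chain I care about is C6, N2, N9.

Now the product, `CCC(=O)[N:9]1[N:2](C)[CH2:6][CH:4]=[CH:1]1`. I trace the ring: N9, N2, C6, C4, C1, then N9 again. Five atoms as drawn. The formal charges are gone.

I list what has to happen. C6-C4 forms. N9-C1 forms. C6-N2 drops to a single bond. C4-C1 was triple and is drawn double in the product. Nothing breaks outright.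

My questions are these. Where on the path does the transition state lie? How high is it? Do the bonds change in one go or in separate stages? Where do C6-C4 and N9-C1 stand at each place I stop?

I fix my conventions and move on. For energies, energies are given in electronic energy at B3LYP-D3(BJ)/def2-SVP in the gas phase, unless something else is named, and a barrier is counted from the complex of the two partners. For the bonding, the bond orders are of Wiberg's kind, in the IAO basis and the charges are IAO charges.

I walk forward from the reactant end. My stop on the climb is for the two contacts, carbon to carbon and nitrogen to carbon. I want their lengths, their bond orders and the energy that goes with them. In the calculation, at 25% of the stretch of the path in which the bonds change the electronic energy at B3LYP-D3(BJ)/def2-SVP in the gas phase is 10.4 kcal/mol above the complex of the two partners, with C6-C4 at 2.37 Å (bond order 0.21), N9-C1 at 2.35 Å (0.19).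

Next I look for the top of the path. As for its place, the transition state lies at 32% of the stretch of the path in which the bonds change. On that scale, judged by how far the bond changes have come, the transition state is early.

Now the height. The path's own level yields a barrier in electronic energy above the complex of the two partners at B3LYP-D3(BJ)/def2-SVP in the gas phase that comes to 10.8 kcal/mol. A single point on the same geometry has a barrier in electronic energy above the complex of the two partners at ωB97M-V/def2-TZVP//B3LYP-D3(BJ)/def2-SVP in the gas phase that comes to 13.3 kcal/mol.

Next the question of stages. I have four bonds on my list and one saddle point. Along the path the bonds change in one stage.

I still want a marker for each new bond on its own. For the carbon-carbon contact, C6-C4 reaches half of its change at 46% of the stretch of the path in which the bonds change. For the nitrogen-carbon contact, N9-C1 reaches half of its change at 58% of that stretch.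

I go over the top and on toward the ring. What I look at now is the same pair of contacts on the product side, and where the energy stands against my zero. The computed path shows that at 76% of the stretch of the path in which the bonds change the electronic energy at B3LYP-D3(BJ)/def2-SVP in the gas phase is 21.9 kcal/mol below the complex of the two partners, with C6-C4 at 1.65 Å (bond order 0.90), N9-C1 at 1.86 Å (0.76).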